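`c1ccc([N-:5][N+:6]#[CH:4])cc1.FC(F)(F)C[C:7]#[CH:1]>>FC(F)(F)C[c:7]1[cH:4][n:6][n:5](-c2ccccc2)[cH:1]1`

`c1ccc([N-:5][N+:6]#[CH:4])cc1.c1cc(C[C:7]#[CH:1])co1>>c1ccc(-[n:5]2[n:6][cH:4][c:7](Cc3ccoc3)[cH:1]2)cc1`

The pair shown is made of two reactions of a single class: from left to right as drawn, a 1,3-dipolar cycloaddition of a nitrile imine to an alkyne each time.

The trifluoromethyl member and the 3-furyl member share one nitrile imine on the left-hand side: a chain of C4, N6 and N5, with a hydrogen on C4, a phenyl group on N5, a positive formal charge on N6 and a negative formal charge on N5. The second molecule on the left-hand side is in each case a terminal alkyne, in which C1 carries a hydrogen, C7 carries a methylene group, and C7-C1 is a triple bond. The right-hand side of each reaction is a single molecule containing a five-membered ring of C7, C4, N6, N5 and C1. Two new bonds stand there, C4-C7 and N5-C1, and they close this ring. Every pair of atoms bonded on the left-hand side is still bonded on the right-hand side. The triple bonds C4-N6 and C7-C1 are gone, and each of these atom pairs can be drawn with a double bond in the ring. The formal charges on N5 and N6 are gone as well. The one group that is changed is the substituent on the methylene carbon: a trifluoromethyl group in the trifluoromethyl member, a 3-furyl group in the 3-furyl member. On both sides this methylene carbon lies between the changed group and C7, so the group stands further off from the atoms whose bonds change.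

One definition serves both members: right-hand side less left-hand side, taken between the separate, relaxed molecules of the two sides; the four reaction energies are electronic energies, computed for the gas phase; structures are not part of the comparison: reactants and products are those optimised at B3LYP-D3(BJ)/def2-SVP for both levels; reaction energies are ranked with their signs, the more negative being the lower, and not ranked at 1.0 kcal/mol or less apart.

At M06-2X/def2-TZVP the reaction energy of the trifluoromethyl member is -107.3 kcal/mol and that of the 3-furyl member -105.5 kcal/mol; the difference comes to 1.8 kcal/mol, and the lower value belongs to the trifluoromethyl member.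

The reaction energies at ωB97M-V/def2-TZVP are -111.4 kcal/mol (the trifluoromethyl member) and -109.7 kcal/mol (the 3-furyl member): the trifluoromethyl member is lower in reaction energy by 1.7 kcal/mol.

Subtracting the trifluoromethyl member's reaction energy from the 3-furyl member's gives the energy of a formal exchange: the 3-furyl member's reaction forwards, the trifluoromethyl member's backwards.

Between M06-2X/def2-TZVP and ωB97M-V/def2-TZVP the shifts in reaction energy are -4.1 kcal/mol for the trifluoromethyl member, -4.2 kcal/mol for the 3-furyl member; that takes the difference from +1.8 kcal/mol to +1.7 kcal/mol: a change of 0.1 kcal/mol.

From 136 reactions of this class 114 pairs were formed and counted: one reaction energy shifts by 4.3 kcal/mol and a pair's difference by 0.3 kcal/mol (median sizes); in eight pairs out of ten the difference changes by 0.6 kcal/mol at most; 89 pairs can be ranked at M06-2X/def2-TZVP, and at ωB97M-V/def2-TZVP the ranking is unchanged in 85, reversed in none and lost, as too close, in 4; this pair was itself counted.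

Given a further pair from this class, the difference at M06-2X/def2-TZVP serves as the estimate at ωB97M-V/def2-TZVP, to within 0.6 kcal/mol eight times out of ten; in 85 of the 89 ranked pairs the lower member stays the same; single reaction energies are shifted at least twice as much, 4.3 kcal/mol against 0.3 kcal/mol in the median; the 0.6 kcal/mol reflects how the differences scatter, not how accurate either level is.

Carried over unchanged, this pair's difference would be off by 0.1 kcal/mol, within the 0.6 kcal/mol allowed; at M06-2X/def2-TZVP as at ωB97M-V/def2-TZVP, the lower reaction energy belongs to the trifluoromethyl member.

How often such an estimate holds was counted on some computed cases of the class; for further cases it may hold less often.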